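Which bonds have to be made and broken here? Read them off the reaction as drawn: `O=[N+]([O-])c1cccc([CH2:9][C:4]Cl)c1>>O=[N+]([O-])c1cccc(/[CH:9]=[CH:4]/Cl)c1`. H9-C4 forms and H9-C9 breaks. As drawn, from left to right, this step is a 1,2-shift of hydrogen in a singlet carbene.

What is the molecule on the left? You have a benzene ring with a nitro group on it and, meta to that group, a two-carbon side chain. The nitro group is drawn with a formal positive charge on nitrogen and a formal negative charge on one oxygen. C9 is the carbon joined to the ring, and it carries two hydrogens, H9 and one without a label. C4 is the end of the chain: the carbene carbon, bonded to C9 and to a chlorine, with no hydrogen of its own. And the molecule on the right? It is an alkene on that same nitrophenyl ring. C4 carries the former H9 and the chlorine, and C9 carries the ring and the one unnamed hydrogen. C9-C4, drawn single on the left, rises to a double bond. Where do the ring and the chlorine stand across that double bond? The drawing has them trans to each other.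

Electronic energies in the gas phase are used throughout; a reaction energy is the difference between the reactant and the product, each at its lowest located minimum; the geometries come from B3LYP-D3(BJ)/def2-SVP and stay the same at both levels. This step's reaction energy reads -64.2 kcal/mol at B3LYP-D3(BJ)/def2-SVP and -60.0 kcal/mol at ωB97M-V/def2-TZVP; the shift is +4.2 kcal/mol. For this class (117 counted steps), the shift has a median of +3.7 kcal/mol, eight of ten from +2.6 kcal/mol to +5.4 kcal/mol; this step, one of those counted, lies inside that span. Given a further step of the class, the estimate of the reaction energy at ωB97M-V/def2-TZVP is the value at B3LYP-D3(BJ)/def2-SVP plus 3.7 kcal/mol, allowing 1.7 kcal/mol, that span's farthest reach from its median; such a margin covers the move from one level to the other and says nothing of the error left at the second. This step by the rule: -64.2 kcal/mol plus 3.7 kcal/mol comes to -60.5 kcal/mol, against -60.0 kcal/mol at ωB97M-V/def2-TZVP; the two values lie 0.5 kcal/mol apart, inside the margin.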